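On seeing `CCC/[C:1](=[CH:7]/[CH:6]=[N:5]/C)[O:3][C:8](C)=O>>CCC[C:1](/[CH:7]=[CH:6]\[N:5](C)[C:8](C)=O)=[O:3]`, attention goes straight to the acetyl group on O3 and to the imine nitrogen N5 at the other end of the chain. The chain runs from O3 through C1, C7 and C6 to N5, with a propyl group on C1 and a methyl group on N5. In the drawing, O3-C8 breaks and the new bond N5-C8 forms. C1-O3 rises to a double bond and C7-C1 drops to a single bond. C6-C7 rises to a double bond and N5-C6 drops to a single bond. The step drawn here, read from left to right, is a 1,5-shift of an acyl group from oxygen to nitrogen.

The forecaster judged that the reactant could close its chain without twisting the conjugated system. The forecaster pictured C8 as an electrophilic acyl carbon that would accept the lone pair of N5 while its bond to O3 loosened. The forecaster argued that O3 should be a good leaving partner since it would become a ketone oxygen. It assumed that a cyclic shift of this kind would need no charge separation. It reasoned that the barrier should be comparable to those of other acyl shifts between heteroatoms. At the transition state the forecaster pictured C8 flanked almost symmetrically by the incoming nitrogen and the departing oxygen, with both partial bonds long. It reasoned that an exothermic step should leave the forming bond slightly longer than the breaking one. The forecaster concluded that the overall position should be central.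

The calculation now takes over, and the energies come with a convention: barriers are counted from the reactant at its lowest located minimum; unless something else is named they are given in electronic energy, in the gas phase, at ωB97M-V/def2-TZVP//B3LYP-D3(BJ)/def2-SVP. The saddle point shows a single imaginary frequency of 313i cm-1. For the height of that saddle point, the calculation gives a barrier in electronic energy above the reactant at its lowest located minimum at ωB97M-V/def2-TZVP//B3LYP-D3(BJ)/def2-SVP in the gas phase that comes to 10.8 kcal/mol. The blind forecast of 25.0 kcal/mol for the barrier in electronic energy above the reactant at its lowest located minimum at ωB97M-V/def2-TZVP//B3LYP-D3(BJ)/def2-SVP in the gas phase was 14.2 kcal/mol too high. Next comes a reaction energy of -8.5 kcal/mol in electronic energy between the separate, relaxed molecules of the two sides at ωB97M-V/def2-TZVP//B3LYP-D3(BJ)/def2-SVP in the gas phase.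

The geometry of the two partial bonds is the next question. For the bond being made, the computed path arrives at N5-C8 measuring 1.40 Å at the product end of the path. The optimised saddle structure has N5-C8 measuring 1.87 Å at the transition state. The forecast of 1.95 Å for N5-C8 was 0.08 Å too long, which counts as a hit. For the bond being given up, the path opens with O3-C8 measuring 1.38 Å at the reactant end of the path. The same saddle structure has O3-C8 measuring 1.53 Å at the transition state. The forecast of 1.88 Å for O3-C8 was 0.35 Å too long.

How far have the bonds travelled at this point? For that question, by bond order is meant the Wiberg bond order in the IAO basis, by charge the IAO charge, at B3LYP-D3(BJ)/def2-SVP. The two partial bonds carry an N5-C8 bond order of 0.44 at the transition state and an O3-C8 bond order of 0.71. N5-C8 has covered 39% of the way to its product bond order. O3-C8 has covered 28% of the way to its product bond order. The chain between the two ends has its own values, with a C1-O3 bond order of 1.21 and a C7-C1 bond order of 1.53. The remaining pair of the chain stands at a C6-C7 bond order of 1.23 and an N5-C6 bond order of 1.65.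

The charges can be read atom by atom along the path. The nitrogen appears as N5 with a charge of -0.28 e at the reactant end of the path, then as N5 with a charge of -0.19 e at the transition state. The oxygen appears as O3 with a charge of -0.33 e at the reactant end of the path, then as O3 with a charge of -0.36 e at the transition state. The acyl carbon appears as C8 with a charge of 0.55 e at the reactant end of the path, then as C8 with a charge of 0.51 e at the transition state.

The motion across the saddle point can be split between the two partial bonds. Of the stretching of the two forming and breaking bonds in the imaginary mode, N5-C8 makes up 84%. Of the stretching of the two forming and breaking bonds in the imaginary mode, O3-C8 makes up 16%.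

Two overall measures remain for the look of the saddle structure. The calculation reports a synchronicity of 0.83 at the transition state. The two forming and breaking bonds have made 33% of their change in bond order on average at the transition state. The blind forecast that the transition state would be central does not hold: the transition state is early.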